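Notes to self on one rearrangement step, `C/[N:8]=[C:3](\C)C[C:2](=O)[NH2:1]>>C[N:8]([C:3]1(C)C[C:2]1=O)[NH2:1]`. Start from what the drawing alone shows. The reactant `C/[N:8]=[C:3](\C)C[C:2]([NH2:1])=O` has a primary amide and an imine with a methyl group on its nitrogen, held apart by one methylene carbon. To reach `C[N:8]([NH2:1])[C:3]1(C)C[C:2]1=O`, C2-C3 forms, N1-N8 forms, and C2-N1 breaks, while C3-N8 drops to a single bond. The four reacting atoms make a ring of four atoms at the saddle point.

What would one expect with no numbers at hand? The forecaster reasoned that the amide carbon-nitrogen bond should be costly to break, that the product should be a poor place to end up, with its small ring ketone and a weak nitrogen-nitrogen bond, and that the chain would have to bend a good deal to close the ring. From this it expected a very high barrier. It also expected the lone pair on N1 and growing positive character at C2 to stretch the amide bond early (a mistaken premise, as donation of that lone pair to C2 strengthens the bond), so on that view the breaking bond should be the further along of the two, with both distances still long.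

Now the geometry from B3LYP-D3(BJ)/def2-SVP in the gas phase. The saddle point has C2-C3 at 1.72 Å and N1-N8 at 1.73 Å and C2-N1 at 1.58 Å at the transition state. On the ring-closing distance, the forecast of 2.05 Å for C2-C3 came out 0.33 Å too long. On the amide bond, the forecast of 1.95 Å for C2-N1 came out 0.37 Å too long. How far has each bond come? C2-C3 has come 61% of the way from its reactant to its product Wiberg bond order, and C2-N1 has come 39% of the way from its reactant to its product Wiberg bond order. On the progress of these two: the blind forecast that C2-N1 would be further along than C2-C3 at the transition state does not hold: at the transition state C2-N1 is less advanced than C2-C3. For the nitrogen-nitrogen bond, N1-N8 has come 66% of the way from its reactant to its product Wiberg bond order at the transition state. As for position, the transition state is central, and the path runs in one stage.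

Then the energies. This level gives a barrier of 111.3 kcal/mol in electronic energy above the minimum at the reactant end of the path, and the step ends with a reaction energy of 73.7 kcal/mol in electronic energy. On the height, the forecast of 72.0 kcal/mol for the barrier in electronic energy came out 39.3 kcal/mol too low.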